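Student: For the step `C/[N:3]=[N+:9](\C)[N-:4]C(=O)CC#N.[CH:7]#[CH:1]>>C[N:3]1[N:9](C)[N:4](C(=O)CC#N)[CH:1]=[CH:7]1`, how high is the barrier, and how far does that number depend on the level of theory?

Tutor: Two bonds have to be made, N3-C7 and N4-C1. Nothing is drawn as breaking. Two drawn bonds do change, though: N3-N9 drops to a single bond, and the C7-C1 triple bond of the alkyne becomes a double bond. Look at the left side of the drawing. The three nitrogens form the chain N3-N9-N4, with a formal plus charge on N9 and a formal minus charge on N4. N3 and N9 each carry a methyl group, and N4 carries the carbonyl group with the cyano-bearing tail. The two ends of this chain, N3 and N4, are the atoms that take up the two alkyne carbons.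

The step drawn here, read from left to right, is a 1,3-dipolar cycloaddition of an azimine to an alkyne.

At the saddle point of this step, the reacting atoms N3, N9, N4, C1 and C7 form a ring of five atoms. The saddle point and the minima on both sides were optimised at B3LYP-D3(BJ)/def2-SVP, and every other level here is a single point on those geometries. Three questions are open. How high is the barrier at the level that found the structures? What do the other levels give on those structures? How large is the shift at each of them?

Energies are given in electronic energy at B3LYP-D3(BJ)/def2-SVP in the gas phase, unless something else is named, and a barrier is counted from the separated molecules. To react, the two molecules have to pass a 6.4 kcal/mol barrier in electronic energy above the separated molecules at B3LYP-D3(BJ)/def2-SVP in the gas phase.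

The single points come next, taken one functional after another and one basis set after another. The first of them yields a 4.8 kcal/mol barrier in electronic energy above the separated molecules at PBE0-D3(BJ)/def2-SVP//B3LYP-D3(BJ)/def2-SVP in the gas phase. The second yields an 8.3 kcal/mol barrier in electronic energy above the separated molecules at PBE0-D3(BJ)/def2-TZVP//B3LYP-D3(BJ)/def2-SVP in the gas phase. Then comes a 12.1 kcal/mol barrier in electronic energy above the separated molecules at M06-2X/def2-TZVP//B3LYP-D3(BJ)/def2-SVP in the gas phase. The series closes with a 12.0 kcal/mol barrier in electronic energy above the separated molecules at ωB97X-D/6-311+G(d,p)//B3LYP-D3(BJ)/def2-SVP in the gas phase.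

Now the whole step, from the two starting molecules to the product, in the same order. The calculation begins with a reaction energy in electronic energy between the separate, relaxed molecules of the two sides at B3LYP-D3(BJ)/def2-SVP in the gas phase that comes to -63.5 kcal/mol. The first single point brings a reaction energy in electronic energy between the separate, relaxed molecules of the two sides at PBE0-D3(BJ)/def2-SVP//B3LYP-D3(BJ)/def2-SVP in the gas phase that comes to -72.3 kcal/mol. The second brings a reaction energy in electronic energy between the separate, relaxed molecules of the two sides at PBE0-D3(BJ)/def2-TZVP//B3LYP-D3(BJ)/def2-SVP in the gas phase that comes to -65.0 kcal/mol. The third brings a reaction energy in electronic energy between the separate, relaxed molecules of the two sides at M06-2X/def2-TZVP//B3LYP-D3(BJ)/def2-SVP in the gas phase that comes to -60.1 kcal/mol. The fourth brings a reaction energy in electronic energy between the separate, relaxed molecules of the two sides at ωB97X-D/6-311+G(d,p)//B3LYP-D3(BJ)/def2-SVP in the gas phase that comes to -62.7 kcal/mol.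

That leaves your second question, and with it the shifts of the barrier against the level of the geometry, level by level. To begin with, going from B3LYP-D3(BJ)/def2-SVP to PBE0-D3(BJ)/def2-SVP//B3LYP-D3(BJ)/def2-SVP, in electronic energy in the gas phase, lowers the barrier, counted from the separated molecules, by 1.5 kcal/mol. Next, going from B3LYP-D3(BJ)/def2-SVP to PBE0-D3(BJ)/def2-TZVP//B3LYP-D3(BJ)/def2-SVP, in electronic energy in the gas phase, raises the barrier, counted from the separated molecules, by 2.0 kcal/mol. For the third single point, going from B3LYP-D3(BJ)/def2-SVP to M06-2X/def2-TZVP//B3LYP-D3(BJ)/def2-SVP, in electronic energy in the gas phase, raises the barrier, counted from the separated molecules, by 5.8 kcal/mol. And for the fourth, going from B3LYP-D3(BJ)/def2-SVP to ωB97X-D/6-311+G(d,p)//B3LYP-D3(BJ)/def2-SVP, in electronic energy in the gas phase, raises the barrier, counted from the separated molecules, by 5.6 kcal/mol.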